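Start with what hangs on the chain in `C[C:5]([C-:7](C#N)[N+:6](C1CC1)=[CH2:9])=[O:4]`. C5 carries a methyl group and the carbonyl oxygen O4, and it is joined to C7. C7 carries the cyano group and the formal negative charge, and it is bonded to N6. N6 carries the cyclopropyl group and the formal positive charge, and a double bond links it to the methylene end, C9. So the carbonyl oxygen and the methylene carbon stand at the two ends of one chain of atoms.

The whole change as drawn is `C[C:5]([C-:7](C#N)[N+:6](C1CC1)=[CH2:9])=[O:4]>>C[C:5]1=[C:7](C#N)[N:6](C2CC2)[CH2:9][O:4]1`. The step drawn here, read from left to right, is a ring closure of an acyl azomethine ylide to a 4-oxazoline. C9-O4 is the new bond. C5-O4 drops to a single bond, N6-C9 drops to a single bond, and C7-C5 rises to a double bond. The formal charges are gone from the drawing of the product, which holds a five-membered ring carrying the cyano group, the methyl group and, on nitrogen, the cyclopropyl group.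

For a chemist planning around this closure, the questions are plain. How high is the barrier? From which point is it counted, and how much does that choice change the number? What happens to the number when the same structures go through other methods? And where does the step end up in energy?

What follows is electronic energy at ωB97M-V/def2-TZVP on geometries from B3LYP-D3(BJ)/def2-SVP in the gas phase, with each barrier counted from the reactant at its lowest located minimum, wherever nothing else is named. On that footing, the climb to the saddle point comes out as a 7.8 kcal/mol barrier in electronic energy above the reactant at its lowest located minimum at ωB97M-V/def2-TZVP//B3LYP-D3(BJ)/def2-SVP in the gas phase.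

Only one molecule takes part, so the count needs no separated partners. A second starting point sits on the path itself, and from it the calculation has a 7.7 kcal/mol barrier in electronic energy above the minimum at the reactant end of the path at ωB97M-V/def2-TZVP//B3LYP-D3(BJ)/def2-SVP in the gas phase.

Next comes the method. Keep the structures and swap the way the energy is worked out. On the geometries optimised at B3LYP-D3(BJ)/def2-SVP, the saddle point's and those of the minima on both sides, the barrier in electronic energy above the reactant at its lowest located minimum in the gas phase comes to 9.5 kcal/mol at B3LYP-D3(BJ)/def2-SVP, 8.9 kcal/mol at B3LYP-D3(BJ)/6-31G(d), 9.4 kcal/mol at B3LYP-D3(BJ)/def2-TZVP and 7.8 kcal/mol at ωB97M-V/def2-TZVP. How far does the number move against the level that supplied the geometries? Here, from B3LYP-D3(BJ)/def2-SVP to B3LYP-D3(BJ)/6-31G(d)//B3LYP-D3(BJ)/def2-SVP the barrier, counted from the reactant at its lowest located minimum, moves by 0.6 kcal/mol: the two values count as about the same; both barriers are in electronic energy in the gas phase. In the same way, from B3LYP-D3(BJ)/def2-SVP to B3LYP-D3(BJ)/def2-TZVP//B3LYP-D3(BJ)/def2-SVP the barrier, counted from the reactant at its lowest located minimum, moves by 0.1 kcal/mol: the two values count as about the same; both barriers are in electronic energy in the gas phase.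

That leaves the destination, the ring `CC1=C(C#N)N(C2CC2)CO1`. The step has a -3.2 kcal/mol reaction energy in electronic energy between the minima at the two ends of the path at B3LYP-D3(BJ)/def2-SVP in the gas phase. The closure has a -9.1 kcal/mol reaction energy in electronic energy between the minima at the two ends of the path at ωB97M-V/def2-TZVP//B3LYP-D3(BJ)/def2-SVP in the gas phase.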